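A: In this step, which atoms change partners, and what does each side look like?

B: Start from the drawing, `CC(C)C[C:1](=[O:3])[SiH3:8]>>CC(C)C[C:1][O:3][SiH3:8]`. On the left, C1 is the carbonyl carbon, double-bonded to O3. An isobutyl chain sits on C1, and beside it sits the silyl group, attached through Si8. The step drawn here, read from left to right, is a 1,2-shift of silicon from carbon to oxygen in an acylsilane. On the right stands a carbene, with the silyl group on oxygen. C1 is drawn there with two bonds and no hydrogen, its chain on one side and O3 on the other. O3 has one neighbour on the left and two on the right, C1 and Si8. Si8-O3 is the new bond on the product side. Si8-C1 is lost. Si8 has C1 as its one carbon neighbour on the left, so on the right it is bonded to no carbon. C1-O3 drops to a single bond. The level is B3LYP-D3(BJ)/def2-SVP in the gas phase, for geometries and harmonic frequencies too; in this class one molecule becomes another; both reaction energies are differences between the reactant and the product, each at its lowest located minimum, product side less reactant side. The electronic reaction energy of this step, 34.9 kcal/mol, becomes 34.4 kcal/mol with zero-point energy: the correction amounts to -0.5 kcal/mol. Every vibration keeps some energy even at absolute zero, its zero-point energy; no molecule is gained or lost here, so the correction reflects stiffer or softer vibrations, not more or fewer of them. For the 14,077 computed steps of whatever class in which one molecule becomes another, the largest with 26 non-hydrogen atoms, 0.0 kcal/mol is the median correction, and from -0.9 kcal/mol to +1.8 kcal/mol lie four in five; so a step of no known class is estimated by its electronic reaction energy unchanged, with 1.8 kcal/mol as the margin. -0.7 kcal/mol is the median correction of 105 counted steps of this one class; four in five of them lie from -0.9 kcal/mol to -0.3 kcal/mol; the step told here stands inside that range. Knowing the class sharpens the estimate: take 0.7 kcal/mol off the electronic reaction energy of a further step to reach the one with zero-point energy, margin 0.4 kcal/mol, as far as that range reaches from the median; a margin here is on the correction alone, not on the reaction energy's own accuracy. Worked on this step, the rule by the count of molecules keeps 34.9 kcal/mol; computed: 34.4 kcal/mol; 0.5 kcal/mol apart, inside the count's margin of 1.8 kcal/mol. With the class known, 34.9 kcal/mol less 0.7 kcal/mol comes to 34.2 kcal/mol, which leaves 0.2 kcal/mol to the computed 34.4 kcal/mol, inside the class's margin of 0.4 kcal/mol; on this step the class's rule is the closer of the two. B3LYP-D3(BJ)/def2-SVP puts this step's electronic reaction energy too high: on the same geometries ωB97M-V/def2-TZVP gives +27.7 kcal/mol.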